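What did the forecaster have to go on, and what was withheld? It had the drawn structures, the list of bonds that change, and the question to be answered. It had no energy, no distance and no bond order from any calculation. The step itself is `[H]/[N:8]=[C:9](\N)[NH:6][NH:5][CH:7]=C>>C=[CH:7][NH:8]/[C:9](N)=[NH+:6]\[NH-:5]`.

What can anyone read from that drawing? In the reactant `[H]/[N:8]=[C:9](\N)[NH:6][NH:5][CH:7]=C` the vinyl carbon C7 is bonded to the hydrazine nitrogen N5. In the product `C=[CH:7][NH:8]/[C:9](N)=[NH+:6]\[NH-:5]` it is bonded to N8. The bond N5-C7 breaks and the bond C7-N8 forms. N5 is joined to N6, N6 to C9 and C9 to N8, so the reacting atoms close a ring of five atoms once C7 bridges the two nitrogens. The product is drawn with a formal negative charge on N5 and a formal positive charge on N6.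

How did the reasoning run from there? The forecaster reasoned that separating charge in a medium without any support should be costly, so that the step should run strongly uphill. From that it inferred that the transition state would be late and would look like the product. The forecaster pictured the new bond to N8 as fairly well made and expected the old bond to N5 to be the more stretched of the two. Both partial bonds were expected to be long, with the forming one guessed somewhat shorter than the breaking one. The forecaster thought that cutting a carbon-nitrogen single bond without strong help should add to the cost of the charge separation, and it reasoned toward its barrier from these two burdens.

What has to be known before any of this can be weighed? The geometry of the saddle point comes up at once. The calculation gives 1.55 Å for C7-N8 and 1.73 Å for N5-C7 at the transition state. For scale, the calculation gives an N5-C7 distance of 1.39 Å at the reactant end of the path and a C7-N8 distance of 1.39 Å at the product end of the path.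

How far have the bonds themselves changed at that point? A convention is needed here: the charges are IAO charges and the bond orders are of Wiberg's kind, in the IAO basis, at B3LYP-D3(BJ)/def2-SVP. By that count, the calculation finds that C7-N8 has covered 73% of the way to its product bond order at the transition state, and that N5-C7 has covered 44% of the way to its product bond order. On the two as a pair, the calculation finds that the two forming and breaking bonds have made 58% of their change in bond order on average. Where does the charge sit? The calculation puts -0.24 e on N5 at the reactant end of the path and -0.43 e on N5 at the transition state. As for the course of the reaction, the calculation finds that the path has a single stage.

How high is the climb, and counted from where? That too needs a convention: energies are given in electronic energy at ωB97M-V/def2-TZVP//B3LYP-D3(BJ)/def2-SVP in the gas phase, unless something else is named, and a barrier is counted from the minimum at the reactant end of the path. Between the two ends the calculation gives a reaction energy of 35.7 kcal/mol in electronic energy between the minima at the two ends of the path at ωB97M-V/def2-TZVP//B3LYP-D3(BJ)/def2-SVP in the gas phase. Does the height of the saddle point depend on the functional chosen? According to the calculation, the same saddle point gives a barrier in electronic energy above the minimum at the reactant end of the path in the gas phase of 51.5 kcal/mol at B3LYP-D3(BJ)/def2-SVP, 52.1 kcal/mol at M06-2X/def2-TZVP and 51.2 kcal/mol at ωB97M-V/def2-TZVP.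

Now each guess can be held against its number. On the forming bond: the blind forecast of 1.95 Å for C7-N8 at the transition state came out 0.40 Å too long. On the breaking bond: the forecast of 2.15 Å for N5-C7 came out 0.42 Å too long. On where the saddle point lies along the path: the blind forecast that the transition state would be late does not hold: the transition state is central. On the height: the blind forecast of 42.0 kcal/mol for the barrier in electronic energy above the minimum at the reactant end of the path at ωB97M-V/def2-TZVP//B3LYP-D3(BJ)/def2-SVP in the gas phase came out 9.2 kcal/mol too low.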